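What do the two paths share? The starting molecules, to begin with: `[CH2:1]=[N+:7]=[N-:6]` and `C[Si](C)(C)/[CH:8]=[CH:3]/C`. The first is a chain of three atoms, C1, N7 and N6, with the methylene group at one end and N6 at the other. The second is an alkene, C8 and C3, with the trimethylsilyl group on C8 and a methyl group on C3. In both paths the two ends of the chain bond to the two alkene carbons, and in both the reacting atoms form a ring of five atoms at the transition state. Both products are five-membered rings in which the two nitrogens stay neighbours.

Where is the fork? It lies in which end meets which carbon. On the trimethylsilyl-bearing carbon at carbon path, C1-C8 forms and N6-C3 forms, giving `C[C@@H:3]1[N:6]=[N:7][CH2:1][C@H:8]1[Si](C)(C)C`. On the trimethylsilyl-bearing carbon at nitrogen path, C1-C3 forms and N6-C8 forms, giving `C[C@@H]1CN=N[C@H]1[Si](C)(C)C`. The drawn structures say this and nothing beyond it. Three things remain open. How evenly do the bonds change in each transition state? How is the charge spread over the two alkene carbons? How high is each barrier?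

A word on the measures is needed before any of them: the bond orders are of Wiberg's kind, in the IAO basis and the charges are IAO charges, at B3LYP-D3(BJ)/def2-SVP.

Take the trimethylsilyl-bearing carbon at carbon path. Which of its two new bonds has come further? In the optimised saddle point, C1-C8 and N6-C3 are about equally far along at the transition state of the trimethylsilyl-bearing carbon at carbon path. The evenness of all the bond changes is a separate question, and this structure shows a synchronicity of 0.95 at the transition state of the trimethylsilyl-bearing carbon at carbon path. For the alkene carbons the analysis gives a charge of -0.44 e on C8 at the transition state of the trimethylsilyl-bearing carbon at carbon path and a charge of -0.13 e on C3.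

Now the trimethylsilyl-bearing carbon at nitrogen path, with the same questions. Its saddle point has a synchronicity of 0.84 at the transition state of the trimethylsilyl-bearing carbon at nitrogen path. Its alkene carbons carry a charge of -0.47 e on C8 at the transition state of the trimethylsilyl-bearing carbon at nitrogen path and a charge of -0.10 e on C3.

Where along the way do the two saddle points stand? By the computed bond orders, the transition state is early in both paths.

A sceptic then asks what these structures amount to in energy, and that requires a convention: unless something else is named, an energy here is an electronic energy at ωB97M-V/def2-TZVP on geometries from B3LYP-D3(BJ)/def2-SVP in the gas phase, and a barrier is counted from the separated molecules. With it fixed, the heights can be set side by side: the barrier in electronic energy above the separated molecules at ωB97M-V/def2-TZVP//B3LYP-D3(BJ)/def2-SVP in the gas phase on the trimethylsilyl-bearing carbon at nitrogen path, 15.8 kcal/mol, and that on the trimethylsilyl-bearing carbon at carbon path, 16.0 kcal/mol, are about the same. What do the two products offer? On that count, the reaction energy in electronic energy between the separate, relaxed molecules of the two sides at ωB97M-V/def2-TZVP//B3LYP-D3(BJ)/def2-SVP in the gas phase on the trimethylsilyl-bearing carbon at nitrogen path, -38.7 kcal/mol, and that on the trimethylsilyl-bearing carbon at carbon path, -39.3 kcal/mol, are about the same.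

How do the barriers stand against each other? As computed, the barrier in electronic energy above the separated molecules at ωB97M-V/def2-TZVP//B3LYP-D3(BJ)/def2-SVP in the gas phase of the trimethylsilyl-bearing carbon at carbon path and that of the trimethylsilyl-bearing carbon at nitrogen path lie 0.2 kcal/mol apart, which counts as about the same. The verdict is that the trimethylsilyl-bearing carbon at nitrogen path and the trimethylsilyl-bearing carbon at carbon path lie too close to name a winner.

What, then, sets the two transition states apart? A good deal is common to them: the two paths are about the same in the mean share of their change in bond order that the two forming bonds have made, the charge on C1 and the charge on N6, all at the transition state. One measure does separate them: the synchronicity at the transition state of the trimethylsilyl-bearing carbon at nitrogen path, 0.84, is smaller than that at the transition state of the trimethylsilyl-bearing carbon at carbon path, 0.95.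

One check is left. Does the comparison of barriers look the same at the level that produced the geometries? There, the barrier in electronic energy above the separated molecules at B3LYP-D3(BJ)/def2-SVP in the gas phase on the trimethylsilyl-bearing carbon at nitrogen path, 11.6 kcal/mol, and that on the trimethylsilyl-bearing carbon at carbon path, 12.0 kcal/mol, are about the same.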